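Start with what you can read straight off the drawing. The nitrone `[CH2:8]=[N+:3]([O-:4])C1CC1` offers three atoms to the reaction: C8, N3 and O4. What sits on them? C8 carries two hydrogens, N3 carries a cyclopropyl group and a formal positive charge, and O4 carries a formal negative charge and nothing else. The partner is cyclopropene, `[CH:7]1=[CH:9]C1`, a ring of three carbons. C7 and C9 are the two ends of its double bond, each with one hydrogen, and the ring methylene joins them. Swap C7 and C9 and you draw the same molecule, so the two ends give one pairing.

Which bonds change? C8-C9 forms and O4-C7 forms. C8-N3 drops to a single bond, and C9-C7 drops to a single bond. The reacting atoms form a ring of five atoms at the transition state, and the whole change reads `C1CC1[N+:3](=[CH2:8])[O-:4].C1[CH:9]=[CH:7]1>>C1CC1[N:3]1[CH2:8][C@H:9]2C[C@H:7]2[O:4]1`.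

Where, then, is the fork? Both paths change the same bonds, and both end in `C1CC1N1C[C@H]2C[C@H]2O1`. What separates them is the name: one is the exo path, the other the endo path.

What would you guess from the structures alone? The forecaster reasoned that the endo arrangement would bring the two hydrogens of the ring methylene over the pi system of the nitrone. It thought that such contacts would be mildly attractive. It reasoned that the exo arrangement would gain no such contact. The forecaster also expected a slightly better alignment of the forming C8-C9 and O4-C7 bonds in the endo geometry. The forecaster expected that the endo path would have the lower barrier, and it guessed a size for the gap.

Now the energies. What follows is electronic energy at ωB97M-V/def2-TZVP on geometries from B3LYP-D3(BJ)/def2-SVP in the gas phase wherever nothing else is named, with each barrier counted from the separated molecules. The blind forecast that the endo path would have the lower barrier does not hold: the barrier in electronic energy above the separated molecules at ωB97M-V/def2-TZVP//B3LYP-D3(BJ)/def2-SVP in the gas phase on the endo path, 6.7 kcal/mol, is higher than that on the exo path, 5.6 kcal/mol. Next, the size of the gap: the blind forecast of 2.5 kcal/mol for the gap by which the endo path would lie below the other, both barriers taken in electronic energy above the separated molecules at ωB97M-V/def2-TZVP//B3LYP-D3(BJ)/def2-SVP in the gas phase, came out 3.6 kcal/mol too large.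

How do the two paths stand, then? In the calculation, the exo path is favoured over the endo path, of the paths computed, and the barrier in electronic energy above the separated molecules at ωB97M-V/def2-TZVP//B3LYP-D3(BJ)/def2-SVP in the gas phase of the exo path lies 1.1 kcal/mol below that of the endo path.

What sets the two transition states apart? You need one convention for that: the bond orders are of Wiberg's kind, in the IAO basis and the charges are IAO charges, at B3LYP-D3(BJ)/def2-SVP. With that in hand, look at how far each path has come and where the charge sits. The two paths are about the same in the mean share of their change in bond order that the two forming bonds have made, the charge on C8, the charge on O4, the charge on C9, the charge on C7 and the synchronicity, all at the transition state. And where along the path does each saddle point stand? The transition state is early in both paths.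

Now go to the far end of the fork and compare the reaction energies. The reaction energy in electronic energy between the separate, relaxed molecules of the two sides at ωB97M-V/def2-TZVP//B3LYP-D3(BJ)/def2-SVP in the gas phase on the endo path, -59.2 kcal/mol, and that on the exo path, -59.2 kcal/mol, are about the same.

Finally, back to the barriers, this time at the level of the geometries. The barrier in electronic energy above the separated molecules at B3LYP-D3(BJ)/def2-SVP in the gas phase on the endo path, 1.9 kcal/mol, and that on the exo path, 1.1 kcal/mol, are about the same.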